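`Br[C:7]#[N+:5][O-:3].C[C:6]1=[CH:2]CCCC1=O>>C[C@@:6]12C(=O)CCC[C@@H:2]1[O:3][N:5]=[C:7]2Br`

`Br[C:7]#[N+:5][O-:3].CO[C:6]1=[CH:2]CCCC1=O>>CO[C@:6]12C(=O)CCC[C@H:2]1[O:3][N:5]=[C:7]2Br`

The two reactions shown share their class: either one, taken from left to right as drawn, is a 1,3-dipolar cycloaddition of a nitrile oxide to an alkene.

The methyl member and the methoxy member have one partner in common on the left-hand side: the nitrile oxide, in which C7 carries bromine and a triple bond to N5, and N5 carries O3, with a formal positive charge on N5 and a formal negative charge on O3. The other partner in each is a six-membered ring ketone with a ring double bond C6-C2, and C6 is the ring carbon bonded to the carbonyl carbon. The right-hand side of each is a single bicyclic molecule. Two bonds form, C7-C6 and O3-C2, and they close a five-membered ring of C6, C2, O3, N5 and C7, fused to the six-membered ring along C6-C2. C6-C2 drops to a single bond, and C7-N5 is a double bond on the right-hand side, where N5 and O3 carry no formal charge. The changed group sits on C6, an atom whose bonds change: a methyl group in the methyl member, and a methoxy group, attached through its oxygen, in the methoxy member. On the left-hand side it stands on a carbon of the double bond; on the right-hand side it stands on the ring-fusion carbon C6, which also bears C7.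

Reaction energies are ranked with their signs, the more negative being the lower, and not ranked at 1.0 kcal/mol or less apart; right-hand side less left-hand side, taken between the separate, relaxed molecules of the two sides: that is either member's reaction energy; gas phase and electronic energy are common to the four reaction energies; structures are not part of the comparison: reactants and products are those optimised at B3LYP-D3(BJ)/def2-SVP for both levels. The methyl member's reaction energy at B3LYP-D3(BJ)/def2-SVP amounts to -45.4 kcal/mol, the methoxy member's to -40.5 kcal/mol, so that the methyl member lies 4.9 kcal/mol lower. At ωB97M-V/def2-TZVP, -53.4 kcal/mol is computed as the reaction energy of the methyl member, -48.8 kcal/mol as that of the methoxy member; the difference comes to 4.6 kcal/mol, and the lower value belongs to the methyl member. On paper, the methoxy member's reaction forwards and the methyl member's backwards add up to an exchange, whose energy is the methoxy member's reaction energy less the methyl member's. Between B3LYP-D3(BJ)/def2-SVP and ωB97M-V/def2-TZVP the shifts in reaction energy are -8.0 kcal/mol for the methyl member, -8.3 kcal/mol for the methoxy member; the difference was +4.9 kcal/mol and becomes +4.6 kcal/mol: a change of 0.3 kcal/mol. Within the class (865 counted pairs from 961 reactions), the median sizes are 7.1 kcal/mol for the shift of a reaction energy and 0.5 kcal/mol for the change of a difference; in eight pairs out of ten the change stays at 1.1 kcal/mol or less; for the 624 pairs that can be ranked at B3LYP-D3(BJ)/def2-SVP, the ranking at ωB97M-V/def2-TZVP is the same in 542, reversed in none and too close to call in 82; this pair is part of that count. On a further pair from this class, carry the difference at B3LYP-D3(BJ)/def2-SVP over unchanged; eight times out of ten the difference at ωB97M-V/def2-TZVP lies within 1.1 kcal/mol of that; in 542 of the 624 ranked pairs the lower member stays the same; one reaction energy alone shifts by 7.1 kcal/mol in the median, at least double the 0.5 kcal/mol of a difference; whether either level is right in itself, these counts do not say. Carried over unchanged, this pair's difference would be off by 0.3 kcal/mol, within the 1.1 kcal/mol allowed; the ranking is the same both times: the methyl member lies lower at B3LYP-D3(BJ)/def2-SVP and at ωB97M-V/def2-TZVP.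

How often such an estimate holds was counted on some computed cases of the class; for further cases it may hold less often.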